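The reaction on the page is `c1ccc(CC[CH2:8][N+:6]#[C-:9])cc1>>c1ccc(CC[CH2:8][C:9]#[N:6])cc1`, and the two bonds to deal with are C8-N6, which breaks, and C8-C9, which forms. As drawn, from left to right, this step is a rearrangement of an isocyanide to a nitrile.

Start with the left-hand side. One molecule goes in and one comes out, and the same atoms stand on both sides of the arrow, so this is a reshuffle inside a single molecule, with no reagent to keep track of. The starting material is a benzene ring carrying an unbranched chain of three methylene carbons. C8 is the end of that chain away from the ring. It holds two hydrogens and has two other neighbours: the next methylene carbon and N6. That makes it a plain primary carbon, attached to the rest of the functional group through nitrogen. N6 carries the formal plus charge and is tied by a triple bond to C9. C9 is the outer atom of the molecule, a carbon with the formal minus charge, and it bears no hydrogen and no other group. The six-membered ring and the two other methylene carbons carry no labels, and they stand unchanged on both sides of the arrow. The arrow asks C8 to trade one partner for another: N6 on the left, C9 on the right. In the product the formal charges are gone, C9 bears C8, and N6 is the outer atom, joined to C9 by the triple bond.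

Both barriers are electronic energies in the gas phase, counted from the reactant at its lowest located minimum, on geometries from B3LYP-D3(BJ)/def2-SVP. The barrier of this step: 43.1 kcal/mol at B3LYP/def2-SVP; 43.3 kcal/mol at B3LYP-D3(BJ)/def2-SVP; the move, +0.2 kcal/mol. Its class, 192 steps computed alike, has a median of +0.2 kcal/mol for that change, with eight of ten from -0.1 kcal/mol to +0.4 kcal/mol: this step lies inside that span. Between B3LYP/def2-SVP and B3LYP-D3(BJ)/def2-SVP the class's median move is small, +0.2 kcal/mol: on a next step of this class computed alike it is the allowance that counts: 0.3 kcal/mol around the barrier at B3LYP/def2-SVP with the median added, as in eight of ten or more of these steps. On this step itself 43.1 kcal/mol with the median added gives 43.3 kcal/mol, 0.0 kcal/mol from the 43.3 kcal/mol at B3LYP-D3(BJ)/def2-SVP: within that allowance.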